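`C[OH:4].[H]/N=[CH:8]/[C:7](=C)N(C)C`

Take the ring of four reacting atoms at the saddle point, O4, H4, C7 and C8, and read it from the reaction as you see it drawn: `C[OH:4].[H]/N=[CH:8]/[C:7](=C)N(C)C>>C=[CH:7]N(C)C.[H]/N=[CH:8]/[O:4]C`. Sorted by what happens to the bonds, this step stands with steps that start from two molecules, from a public data set, recomputed at one level, in which likewise a carbon-hydrogen bond forms, a carbon-oxygen bond forms, a carbon-carbon bond breaks and a hydrogen-oxygen bond breaks. For the class it counts which bonds change and which of them share an atom, nothing else in the molecules; no member has more than 10 non-hydrogen atoms. What are you looking at on the left? One molecule is methanol, and its oxygen O4 carries a methyl group and the hydrogen H4. The other has two neighbouring carbons at its centre, C7 and C8. C8 carries one hydrogen and a double bond to a nitrogen, and that nitrogen has one hydrogen of its own. C7 carries a dimethylamino group and a double bond to a methylene end, and you will find no hydrogen on it in the drawing. Which bonds change? Start at the hydroxyl group of methanol: O4-H4 breaks, and C7-H4 forms. Now turn to the link between the two central carbons: C8-C7 breaks, and C8-O4 forms. What is new on the right? You again have two molecules, and each holds one of the new bonds. C7 now bears the former H4, in an alkene with a dimethylamino group on it. C8 now bears O4 and its methyl group, so a methoxy group stands on the carbon of the carbon-nitrogen double bond. B3LYP-D3(BJ)/def2-SVP for energies, geometries and harmonic frequencies alike, ideal gases at 298.15 K and 1 atm each; in this class two molecules meet at the saddle point, and barriers count from the separated molecules. The Gibbs free energy of activation is the electronic barrier plus the changes in zero-point energy and thermal enthalpy, plus the entropy term, which is minus the temperature times the change in entropy. For this step the calculation gives 71.8 kcal/mol in electronic energy and 79.4 kcal/mol in free energy: its correction is +7.6 kcal/mol. +11.4 kcal/mol is the entropy term by itself: where two molecules moved and turned freely, one unit does so at the saddle point, and the rest has become vibration. 66 steps of the class are counted: their median correction is +7.8 kcal/mol, and four of five run from +6.5 kcal/mol to +9.8 kcal/mol; this step's correction lies inside that range. The rule to carry over: electronic barrier plus 7.8 kcal/mol gives the barrier in free energy, within 2.0 kcal/mol for at least four in five counted steps. Here: 71.8 kcal/mol plus 7.8 kcal/mol makes 79.6 kcal/mol, against 79.4 kcal/mol computed: 0.2 kcal/mol apart, inside the margin. B3LYP-D3(BJ)/def2-SVP puts this step's electronic barrier too low: on the same geometries ωB97M-V/def2-TZVP gives 79.4 kcal/mol.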